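`c1cc([C@H:3]2[CH:7]=[CH:1][CH2:8][N:5]=[N:6]2)co1>>c1cc(/[CH:3]=[CH:7]/[CH:1]=[CH2:8])co1.[N:6]#[N:5]`

`c1cc([C@@H:3]2[CH:7]=[CH:1][CH2:8][N:5]=[N:6]2)ccn1>>c1cc(/[CH:3]=[CH:7]/[CH:1]=[CH2:8])ccn1.[N:6]#[N:5]`

The two reactions shown share their class: either one, taken from left to right as drawn, is a retro-Diels-Alder loss of dinitrogen from a 3,6-dihydropyridazine to a diene.

Same in the 3-furyl member and the 4-pyridyl member: the left-hand side is one molecule, a six-membered ring with two adjacent nitrogens, and the right-hand side is two molecules, an open-chain diene and dinitrogen. Going round the ring as labelled: C3, C7, C1, C8, N5, N6, then back to C3. The ring is drawn with C7-C1 and N5-N6 as its double bonds. C3-N6 and C8-N5 break, and both are absent on the right-hand side. C3-C7 rises to a double bond, and so does C1-C8. C7-C1 drops to a single bond. N5-N6 rises to a triple bond, and N5 and N6 make up the dinitrogen. The diene chain reads C3, C7, C1, C8, with C8 as its methylene end. The one changed group is the substituent on C3: the 3-furyl group in the 3-furyl member, the 4-pyridyl group in the 4-pyridyl member. On the left-hand side this group is bonded directly to C3, a ring atom whose bonds change. On the right-hand side it is still bonded directly to C3, now the diene end opposite C8.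

Reaction energies are ranked with their signs, the more negative being the lower, and not ranked at 1.0 kcal/mol or less apart; for both members the reaction energy is taken between the separate, relaxed molecules of the two sides, right-hand side less left-hand side; at neither level is a structure relaxed again: reactants and products stand as optimised at B3LYP-D3(BJ)/def2-SVP; the four reaction energies are electronic energies, computed for the gas phase.

For the reaction energy at B3LYP-D3(BJ)/def2-SVP the calculation returns -39.1 kcal/mol for the 3-furyl member and -37.9 kcal/mol for the 4-pyridyl member; the difference comes to 1.2 kcal/mol, and the lower value belongs to the 3-furyl member.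

At ωB97M-V/def2-TZVP the reaction energy of the 3-furyl member is -42.2 kcal/mol and that of the 4-pyridyl member -40.3 kcal/mol; the 3-furyl member's reaction energy is the lower of the two, by 1.9 kcal/mol.

The 4-pyridyl member's reaction energy less the 3-furyl member's equals the energy of an exchange on paper, in which the 4-pyridyl member's reaction runs forwards and the 3-furyl member's backwards.

As the level changes, the 3-furyl member's reaction energy shifts by -3.1 kcal/mol, the 4-pyridyl member's by -2.4 kcal/mol; with its sign, the difference is +1.2 kcal/mol before and +1.9 kcal/mol after the change, 0.7 kcal/mol apart.

From 253 reactions of this class 315 pairs were formed and counted: the median sizes are 4.5 kcal/mol for the shift of a reaction energy and 0.5 kcal/mol for the change of a difference; in eight pairs out of ten the change stays at 1.2 kcal/mol or less; for the 240 pairs that can be ranked at B3LYP-D3(BJ)/def2-SVP, the ranking at ωB97M-V/def2-TZVP is the same in 201, reversed in none and too close to call in 39; this pair is one of the pairs counted for the class.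

For a pair of the class that was not counted, the difference at ωB97M-V/def2-TZVP can be put equal to the one at B3LYP-D3(BJ)/def2-SVP, a rule that is off by 1.2 kcal/mol or less eight times out of ten; of the 240 ranked pairs the ranking survives in 201; one reaction energy alone shifts by 4.5 kcal/mol in the median, at least double the 0.5 kcal/mol of a difference; whether either level is right in itself, these counts do not say.

This pair's own difference changes by 0.7 kcal/mol between the two settings, within the rule's 1.2 kcal/mol; and the 3-furyl member keeps the lower reaction energy from B3LYP-D3(BJ)/def2-SVP to ωB97M-V/def2-TZVP.

How often such an estimate holds was counted on some computed cases of the class; for further cases it may hold less often.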